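What exactly happens to the azide group in this step?

Begin with the drawing: `COC(=O)c1ccc(/[CH:9]=[CH:1]\[CH2:4][N:5]=[N+:3]=[N-:7])cc1>>COC(=O)c1ccc([C@H:9]([CH:1]=[CH2:4])[N:7]=[N+:3]=[N-:5])cc1`. On the left, C4 is a methylene carbon that carries the azide group through N5, and the nitrogen chain runs from N5 through N3 out to the terminal N7. C4 is joined to C1, and C1 is doubly bonded to C9. C9 sits directly on the benzene ring, and the ester group stands at the ring position opposite. On the right, C9 carries N7 and the ring, while C1 and C4 make up a vinyl group with a methylene end.

As drawn, from left to right, this step is a [3,3]-sigmatropic shift of an allylic azide (Winstein rearrangement).

One bond forms, N7-C9, and one breaks, N5-C4. In the drawing, C4-C1 rises to a double bond and C1-C9 drops to a single bond. All of this belongs to one elementary step, and the structures leave several things open. What do the two reacting bonds look like at the transition state? Do they change at the same pace? How high is the climb, and where does the step end?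

Take the geometry. The optimised saddle point has a single imaginary frequency of 295i cm-1, and it shows lengths of 2.15 Å for N7-C9 and 2.17 Å for N5-C4 at the transition state. For scale, the ends of the path have an N5-C4 distance of 1.48 Å at the reactant end of the path and an N7-C9 distance of 1.49 Å at the product end of the path.

Lengths are one measure and bond orders another: the bond orders are of Wiberg's kind, in the IAO basis and the charges are IAO charges, at B3LYP-D3(BJ)/def2-SVP. How far has each bond come? The transition state carries a bond order of 0.33 for N7-C9 at the transition state and a bond order of 0.32 for N5-C4. N7-C9 has made 35% of its change in bond order, and N5-C4 has made 67% of its change in bond order. Which of the two moves sooner along the path? Along the path N5-C4 changes before N7-C9. Even so, the path has a single stage. Where does the saddle point lie between the two ends? On average the two forming and breaking bonds stand at 51% of their change in bond order at the transition state, and the transition state is central.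

What about the charge on the incoming nitrogen and on the carbon it bonds to? The calculation places -0.19 e on N7 at the reactant end of the path and -0.32 e on N7 at the transition state. For that carbon, the values are -0.14 e on C9 at the reactant end of the path and -0.03 e on C9 at the transition state.

Now the energy. Note that barriers are counted from the minimum at the reactant end of the path; unless something else is named they are given in free energy (harmonic, 1 M), in the gas phase, at PBE0-D3(BJ)/def2-SVP//B3LYP-D3(BJ)/def2-SVP. The climb to the saddle point comes out as a 29.8 kcal/mol barrier above the minimum at the reactant end of the path, in free energy (harmonic, 1 M) at PBE0-D3(BJ)/def2-SVP//B3LYP-D3(BJ)/def2-SVP in the gas phase. And where does the step end? The two ends of the path are separated by a 3.4 kcal/mol reaction energy between the minima at the two ends of the path, in free energy (harmonic, 1 M) at PBE0-D3(BJ)/def2-SVP//B3LYP-D3(BJ)/def2-SVP in the gas phase.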